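Read the drawing for its groups: a nitro group on an alkene carbon at one end of a chain and a diene at the other end, all in one molecule: `O=[N+]([O-])[C:5](CCCC/[CH:9]=[CH:4]/[CH:3]=[CH2:7])=[CH2:8]>>O=[N+]([O-])[C@:5]12CCCC[C@H:9]1[CH:4]=[CH:3][CH2:7][CH2:8]2`. As drawn, from left to right, this step is an intramolecular Diels-Alder reaction. C5 carries the nitro group and is double-bonded to C8, a methylene end with two hydrogens and no other substituent. C5 also carries the tether, four methylene groups in a row, and the other end of that tether is attached to C9. C9 is one terminus of the diene and C7 is the other. The diene runs C9, C4, C3, C7, with a double bond between C9 and C4, a single bond between C4 and C3, and a double bond between C3 and C7. C9, C4 and C3 each bear one hydrogen, and C7 is a second methylene end. Two bonds form. C7-C8 forms as a new bond between the two methylene ends. C9-C5 forms as a new bond between the two carbons that hold the tether. C8-C5 drops to a single bond, C7-C3 drops to a single bond, and C4-C9 drops to a single bond. C3-C4 rises to a double bond. The product has two new six-membered rings: a carbon ring of C5, C8, C7, C3, C4 and C9 holding that double bond, and a ring closed by the tether, the two sharing the new bond C9-C5. C5 now bears the nitro group and no hydrogen, and C9 bears one hydrogen. On geometries from B3LYP-D3(BJ)/def2-SVP throughout: electronic energies in the gas phase, with barriers from the reactant at its lowest located minimum. This step's barrier is 14.6 kcal/mol at B3LYP-D3(BJ)/def2-SVP and 21.5 kcal/mol at ωB97M-V/def2-TZVP: it moves by +6.9 kcal/mol. The 329 steps of its class computed alike show +5.0 kcal/mol in the median for that change, eight of ten between +4.1 kcal/mol and +6.1 kcal/mol: this step lies over the upper end of that span. Add the class's median to a barrier at B3LYP-D3(BJ)/def2-SVP: in eight of ten or more of these steps the sum lay within 1.1 kcal/mol of the barrier at ωB97M-V/def2-TZVP; on a next step of the class allow for as much. This step's own sum, 19.6 kcal/mol, misses its barrier at ωB97M-V/def2-TZVP by 1.9 kcal/mol: more than the allowance.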